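Student: Given this nitrone and this alkene, what happens between them, and how high is the barrier of the step?

Tutor: Start with the drawing, `CC(=O)/[CH:4]=[N+:3](/C)[O-:7].COC(=O)[CH:5]=[CH2:2]>>COC(=O)[C@H:5]1[C@@H:4](C(C)=O)[N:3](C)[O:7][CH2:2]1`, and read off the groups at the reacting atoms. As drawn, from left to right, this step is a 1,3-dipolar cycloaddition of a nitrone to an alkene. In the nitrone, C4 carries an acetyl group and one hydrogen, and it is double-bonded to N3. N3 carries a methyl group and a positive formal charge, and it is joined to O7, which carries a negative formal charge. In the alkene, C5 carries a methoxycarbonyl group and one hydrogen, and it is double-bonded to C2, a methylene end. Two bonds form: C4-C5 joins the carbon bearing the acetyl group to the carbon bearing the methoxycarbonyl group, and O7-C2 joins the oxygen to the methylene end. C4-N3 drops to a single bond, and C5-C2 drops to a single bond. At the saddle point the reacting atoms form a ring of five atoms, and the arrangement there is exo, with the methoxycarbonyl group as the reference group. The product holds a new five-membered ring, free of formal charges, with the acetyl group on C4 and the methoxycarbonyl group on C5, both carbons now being stereocentres.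

Both barriers count from the separated molecules, at B3LYP-D3(BJ)/def2-SVP, with geometries and harmonic frequencies of that level, as ideal gases at 298.15 K and 1 atm each; in this class two molecules meet at the saddle point. To the electronic barrier are added the changes in zero-point energy and thermal enthalpy and the entropy term, which is minus the temperature times the change in entropy. In electronic energy the barrier is 3.9 kcal/mol, in free energy 19.2 kcal/mol: this step's correction comes to +15.3 kcal/mol. At the saddle point the two partners travel and tumble as one body; the free motion that is lost shows in the entropy term, +14.6 kcal/mol by itself. Counted over 318 of the class's steps, the correction has a median of +14.6 kcal/mol; the middle four fifths reach from +13.6 kcal/mol to +15.5 kcal/mol; the step told here lies inside that range. With 14.6 kcal/mol added, the electronic barrier met the barrier in free energy within 1.0 kcal/mol in at least four of five counted steps; the same serves for a further step of the class. Tried on this step: 3.9 kcal/mol and 14.6 kcal/mol add up to 18.5 kcal/mol; the calculation gives 19.2 kcal/mol: 0.7 kcal/mol off, inside the margin.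

How often such an estimate holds was counted on some computed cases of the class; for further cases it may hold less often.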